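Start with the groups in the drawing: `FC(F)/[CH:2]=[CH:5]/[CH2:3][B:9]1OCCO1>>FC(F)[C@H:2]([CH:5]=[CH2:3])[B:9]1OCCO1`. On the left, C2 carries the difluoromethyl group and is double-bonded to C5. C5 is joined to C3, a methylene end, and C3 holds B9. B9 sits in a ring and is bonded to two oxygen atoms. On the right, B9 stands on C2 next to the difluoromethyl group, and C5 is double-bonded to C3, now a terminal methylene. As drawn, from left to right, this step is a 1,3-borotropic shift of an allylboron compound. Read the changes off for yourself: B9-C2 forms, B9-C3 breaks, C5-C2 drops to a single bond and C3-C5 rises to a double bond.

What would you foresee from these structures alone? The forecaster pictured one cyclic transition state with boron bridging C2 and C3. It reasoned that the oxygen lone pairs would donate into the empty p orbital on boron, so that boron would be a weak acceptor. It argued that the difluoromethyl group on C2 would work against the new bond to boron. The forecaster judged that both effects would push the barrier up. It also expected the product to lie above the reactant. The forecaster concluded that an uphill step would have a late transition state. It expected B9-C3 to break ahead of the formation of B9-C2, in one stage and with no intermediate.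

Now to the calculation. Barriers are counted from the minimum at the reactant end of the path; unless something else is named they are given in electronic energy, in the gas phase, at B3LYP-D3(BJ)/def2-SVP. The bond orders are of Wiberg's kind, in the IAO basis and the charges are IAO charges.

Keep your eye on B9 and its two carbons, C2 and C3. 24% into the stretch of the path in which the bonds change, the electronic energy at B3LYP-D3(BJ)/def2-SVP in the gas phase stands at 29.2 kcal/mol above the minimum at the reactant end of the path; B9-C2 is 2.27 Å long (bond order 0.16), B9-C3 is 1.61 Å long (0.84).

Where does the transition state lie? The transition state comes at 49% of the stretch of the path in which the bonds change. The blind forecast that the transition state would be late does not hold: the two forming and breaking bonds have made 49% of their change in bond order at the transition state, on average: by that measure (under 40% early, over 60% late) it is central; where it lies on the way, in per cent of the stretch, is another measure.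

How do B9-C3 and B9-C2 stand at that saddle point? At the transition state, B9-C3 and B9-C2 are about equally far along. Over the stretch as a whole, B9-C2 reaches half of its change at 49% of the stretch of the path in which the bonds change, and B9-C3 reaches half of its change at 49% of that stretch. Concerning the sequence, the blind forecast that B9-C3 would change before B9-C2 along the path stays open: the calculation does not settle it. Turning to the shape of the path, the forecast that the path would run in one stage holds: along the path the bonds change in one stage.

How high is the climb? The calculation arrives at a barrier in electronic energy above the minimum at the reactant end of the path at ωB97M-V/def2-TZVP//B3LYP-D3(BJ)/def2-SVP in the gas phase that comes to 41.6 kcal/mol. The path's own profile carries a barrier in electronic energy above the minimum at the reactant end of the path at B3LYP-D3(BJ)/def2-SVP in the gas phase that comes to 41.9 kcal/mol. The blind forecast of 33.0 kcal/mol for the barrier in electronic energy above the minimum at the reactant end of the path at B3LYP-D3(BJ)/def2-SVP in the gas phase came out 8.9 kcal/mol too low.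

On the descent, look again at B9-C2 and B9-C3. 99% into the stretch of the path in which the bonds change, the electronic energy at B3LYP-D3(BJ)/def2-SVP in the gas phase stands at 14.2 kcal/mol above the minimum at the reactant end of the path; B9-C2 is 1.56 Å long (bond order 0.89), B9-C3 is 2.61 Å long (0.06). At 99% of that stretch the path is not yet at its end: the energy there lies 13.1 kcal/mol above the minimum at the product end of the path. The step comes out with a 1.1 kcal/mol reaction energy in electronic energy between the minima at the two ends of the path at B3LYP-D3(BJ)/def2-SVP in the gas phase.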